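`O=[C:1]1[CH2:9][C@@:7](c2ccccc2)(c2ccc(Br)cc2)[O:3]1`

Of the bonds C9-C1 and C7-O3 in `O=[C:1]1[CH2:9][C@@:7](c2ccccc2)(c2ccc(Br)cc2)[O:3]1>>O=[C:1]=[O:3].Brc1ccc([C:7](c2ccccc2)=[CH2:9])cc1`, which have to break, and what has to be made in their place?

The step drawn here, read from left to right, is a loss of carbon dioxide from a beta-lactone ([2+2] cycloreversion to an alkene).

Both of those bonds have to break, and it helps to see where they sit. The reactant, `O=[C:1]1[CH2:9][C@@:7](c2ccccc2)(c2ccc(Br)cc2)[O:3]1`, contains a four-membered ring. Its members, in order, are the carbonyl carbon C1, the ring oxygen O3, the carbon C7 and the methylene carbon C9, with C9 bonded back to C1. C1 carries a double bond to an oxygen outside the ring and single bonds to O3 and C9. C7 has four single bonds: to O3, to C9, to a phenyl ring and to a para-bromophenyl ring. It is a stereocentre, drawn with a defined configuration. C9 carries two hydrogens.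

C9-C1 breaks, which parts the methylene carbon from the carbonyl carbon. C7-O3 breaks, which parts the ring oxygen from C7. Two separate molecules stand on the product side. One is carbon dioxide, `O=[C:1]=[O:3]`, in which C1 holds its outer oxygen and O3, each by a double bond, so O3-C1 rises to a double bond. The other is the alkene `[CH2:9]=[C:7](c1ccccc1)c1ccc(Br)cc1`, in which C9-C7 rises to a double bond. C7 there has three neighbours, C9 and the two aryl rings, and it is a stereocentre no longer. C9 has become a methylene end.

The geometries come from B3LYP-D3(BJ)/def2-SVP and stay the same at both levels; reaction energies are differences between the separate, relaxed molecules of the two sides; electronic energies in the gas phase are used throughout.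

This step's reaction energy reads -13.3 kcal/mol at M06-2X/def2-TZVP and -10.7 kcal/mol at ωB97M-V/def2-TZVP, a shift of +2.6 kcal/mol.

In this class, with 172 steps counted, the shift has a median of +1.9 kcal/mol, eight of ten from +1.2 kcal/mol to +2.3 kcal/mol; this step is among those counted and lies over that span.

For a further step in this class, its reaction energy at M06-2X/def2-TZVP plus 1.9 kcal/mol stands for the one at ωB97M-V/def2-TZVP, allowing 0.7 kcal/mol, as far as that span reaches from the median; such a margin covers the move from one level to the other and says nothing of the error left at the second.

Worked on this step, -13.3 kcal/mol plus 1.9 kcal/mol makes -11.4 kcal/mol, against -10.7 kcal/mol at ωB97M-V/def2-TZVP; the two values lie 0.7 kcal/mol apart, inside the margin; since the margin is the span's longer side, a step beyond the end nearer the median can still lie inside it.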